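The reaction is `CC(O)(O)[NH:4][C:3](=O)[CH3:9]>>CC(O)(O)[N:4]=[C:3]=O.[CH4:9]`. Its reactant `[CH3:9][C:3](=O)[NH:4]C(C)(O)O` is an acetamide whose nitrogen N4 bears three groups: the hydrogen H4, the carbonyl carbon C3 and a saturated carbon carrying a methyl group and two hydroxyl groups. The carbonyl carbon C3 bears N4, the carbonyl oxygen and the methyl carbon C9, which carries three hydrogens in the reactant. The steps of its class are taken from two public data sets and computed anew: those in which the same pattern of bonds between the same elements forms, breaks and changes in order. Four atoms take part in the bond changes: H4, N4, C3 and C9. The hydrogen H4 passes from nitrogen to carbon: N4-H4 breaks and C9-H4 forms. In the same step C9-C3 breaks, and N4-C3 rises to a double bond. At the saddle point these reacting atoms form a ring of four atoms. The saturated carbon with its two hydroxyl groups and its methyl group stays bonded to N4, and the hydroxyl hydrogens stay on their oxygens. Every atom is drawn without a formal charge on both sides of the arrow. One molecule gives two: the isocyanate `CC(O)(O)[N:4]=[C:3]=O`, in which N4 now carries two substituents, the saturated carbon and C3, and C3 carries double bonds to N4 and to its oxygen; and methane `[CH4:9]`, in which H4 is the fourth hydrogen on C9. On geometries from B3LYP-D3(BJ)/def2-SVP throughout: electronic energies in the gas phase, with barriers from the minimum at the reactant end of the path. From M06-2X/def2-TZVP to ωB97M-V/def2-TZVP this step's barrier goes from 88.8 kcal/mol to 89.4 kcal/mol: by +0.6 kcal/mol. Eight of ten of the 175 steps of its class computed alike show a move between -2.0 kcal/mol and +0.7 kcal/mol, with a median of -0.5 kcal/mol: this step lies inside that span. The class's median move, -0.5 kcal/mol, is small: what counts on a next step of this class computed alike is the allowance: the barrier at M06-2X/def2-TZVP with the median added came within 1.5 kcal/mol of the barrier at ωB97M-V/def2-TZVP in eight of ten or more of these steps. This step's own sum, 88.3 kcal/mol, misses its barrier at ωB97M-V/def2-TZVP by 1.1 kcal/mol: within the allowance; without the median added the miss is 0.6 kcal/mol; this step is itself among the 175 steps counted.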